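Put yourself in the forecaster's chair, with nothing but two drawn molecules before you. The forecaster thought at once of a ring closure in one pass, with no stop on the way. Before we follow that thought, let us fix the names: partner A is `CC[C:4]#[N+:9][O-:2]`, which bears O2, C4 and N9, and partner B is `O=C/[CH:6]=[CH:7]/C(F)(F)F`, which bears C6 and C7. In the drawing, C4 carries an ethyl group and is triply bonded to N9, and N9 carries O2. On the other molecule C6 bears the formyl group and C7 bears the trifluoromethyl group. The product `CC[C:4]1=[N:9][O:2][C@H:7](C(F)(F)F)[C@H:6]1C=O` holds a ring of five atoms. C4-C6 forms and O2-C7 forms, while C4-N9 drops to a double bond and C6-C7 to a single bond, and that is all the drawing asks of you.

How did the reasoning run from there? The forecaster judged the ethyl-bearing molecule to be the electron-rich side and the alkene to be the electron-poor side. It reasoned that a filled orbital of the one would find an empty orbital of the other within easy reach, so that the climb should be low. The forecaster assumed that counting from the complex of the two molecules would add something to the climb, and that zero-point energy would add a bit on top.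

What of the two new bonds? The forecaster expected them to be unequal at the saddle point. It mistook the carbon end of the three-atom unit for the more nucleophilic end, which in a nitrile oxide is the oxygen, and so reasoned that the carbon-carbon contact should be the closer one. The oxygen end was thought to be the less polarizable one, and the trifluoromethyl group was expected to resist a close approach, so the oxygen-carbon contact should be the longer one.

And where on the path would the saddle point sit? The forecaster argued that making two single bonds out of pi electrons should release much energy, so the saddle point should come early, with both contacts still long.

Now you may turn to the computed structure. The reacting atoms form a ring of five atoms at the saddle point, and the enal is s-trans there. Start with the carbon-carbon contact: the optimised saddle point has C4-C6 at 2.21 Å at the transition state. On that distance, the forecast of 2.20 Å for C4-C6 came out 0.01 Å too short, which counts as a hit. What about the oxygen end? There the geometry shows O2-C7 at 2.15 Å. The forecast of 2.45 Å for O2-C7 came out 0.30 Å too long. For scale, the ring once closed has C4-C6 at 1.53 Å at the product end of the path and O2-C7 at 1.43 Å.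

How far have the bonds come by then? A word on terms is needed here: by bond order is meant the Wiberg bond order in the IAO basis, by charge the IAO charge, at B3LYP-D3(BJ)/def2-SVP. With that settled, C4-C6 has made 29% of its change in bond order at the transition state, and O2-C7 has made 30% of its change in bond order. As to the place of the saddle point on the path, the blind forecast that the transition state would be early holds: this is an early transition state.

You may also ask which way the electrons move. In the calculation partner A has given up 0.10 e of charge at the transition state, and partner B has taken up 0.10 e of charge at the transition state. The frontier orbitals belong beside this: the gap from the HOMO of partner B to the LUMO of partner A at B3LYP-D3(BJ)/def2-SVP, 8.2 eV, is larger than the gap from the HOMO of partner A to the LUMO of partner B at B3LYP-D3(BJ)/def2-SVP, 4.1 eV.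

That leaves the height of the climb, and for it you need a convention: energies are given in electronic energy with zero-point energy at ωB97M-V/def2-TZVP//B3LYP-D3(BJ)/def2-SVP in the gas phase, unless something else is named, and a barrier is counted from the complex of the two partners. What does bending the two molecules cost, and what do they get back? Here the 19.2 kcal/mol of electronic energy to distort partner A, the 6.1 kcal/mol of electronic energy to distort partner B and the electronic interaction energy of -22.5 kcal/mol between them add up to the barrier of 2.8 kcal/mol in electronic energy above the separated molecules at B3LYP-D3(BJ)/def2-SVP in the gas phase. From the complex, the calculation arrives at a barrier in electronic energy with zero-point energy above the complex of the two partners at ωB97M-V/def2-TZVP//B3LYP-D3(BJ)/def2-SVP in the gas phase that comes to 13.4 kcal/mol. Set against this figure, the blind forecast of 13.0 kcal/mol for the barrier in electronic energy with zero-point energy above the complex of the two partners at ωB97M-V/def2-TZVP//B3LYP-D3(BJ)/def2-SVP in the gas phase came out 0.4 kcal/mol too low, which counts as a hit.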